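The bonds at stake in `CS[C:8](=[S:3])[O:4][c:7]1cccc(C2CC2)c1>>CS[C:8]([S:3][c:7]1cccc(C2CC2)c1)=[O:4]` are C7-S3, which forms, and C7-O4, which breaks. As drawn, from left to right, this step is a 1,3 shift of an aryl group from oxygen to sulfur in O-aryl thiono compounds. Read the two sides of the arrow atom by atom. On the left, the ring carbon C7 is joined to O4, O4 is joined to C8, and C8 is double-bonded to S3. On the right, C7 is joined to S3, S3 is joined to C8, and C8 is double-bonded to O4. So O4-C8 rises to a double bond and C8-S3 drops to a single bond. The sulfur-bound methyl group stays on its sulfur, and the cyclopropyl group on the aromatic ring is drawn alike on both sides.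

The aryl group has to travel from one heteroatom to the other, and a saddle point lies on that way. For someone planning this step, that one saddle point can be quoted in several ways, all correct. How high does it stand? Does the height stay put when the kind of energy changes? And where does the count begin?

The setting, unless another is named: electronic energy, ωB97M-V/def2-TZVP//B3LYP-D3(BJ)/def2-SVP, the gas phase, with a barrier measured from the reactant at its lowest located minimum. On that footing, the step faces a barrier that comes to 41.9 kcal/mol above the reactant at its lowest located minimum, in electronic energy at ωB97M-V/def2-TZVP//B3LYP-D3(BJ)/def2-SVP in the gas phase.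

From here on the structures stay the same and only the bookkeeping changes. Zero-point energy is the vibrational energy that a molecule keeps even at absolute zero. With this term in the count, the step shows a barrier that comes to 40.2 kcal/mol above the reactant at its lowest located minimum, in electronic energy with zero-point energy at ωB97M-V/def2-TZVP//B3LYP-D3(BJ)/def2-SVP in the gas phase. Next in line comes a barrier that comes to 40.1 kcal/mol above the reactant at its lowest located minimum, in enthalpy at ωB97M-V/def2-TZVP//B3LYP-D3(BJ)/def2-SVP in the gas phase. Free energy then enters with a barrier that comes to 41.0 kcal/mol above the reactant at its lowest located minimum, in free energy (harmonic, 1 atm) at ωB97M-V/def2-TZVP//B3LYP-D3(BJ)/def2-SVP in the gas phase. The other standard state gives a barrier that comes to 41.0 kcal/mol above the reactant at its lowest located minimum, in free energy (harmonic, 1 M) at ωB97M-V/def2-TZVP//B3LYP-D3(BJ)/def2-SVP in the gas phase. Treating the low modes after Grimme brings a barrier that comes to 40.4 kcal/mol above the reactant at its lowest located minimum, in free energy (low modes after Grimme, 1 atm) at ωB97M-V/def2-TZVP//B3LYP-D3(BJ)/def2-SVP in the gas phase. That same treatment, taken to the other standard state, brings a barrier that comes to 40.4 kcal/mol above the reactant at its lowest located minimum, in free energy (low modes after Grimme, 1 M) at ωB97M-V/def2-TZVP//B3LYP-D3(BJ)/def2-SVP in the gas phase.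

Where does the count begin? Besides the zero used so far, the path offers a starting point of its own, and from there the step shows a barrier that comes to 41.9 kcal/mol above the minimum at the reactant end of the path, in electronic energy at ωB97M-V/def2-TZVP//B3LYP-D3(BJ)/def2-SVP in the gas phase.

Where does the step lead? On the right of the arrow the aryl group stands on S3, and C8 is double-bonded to O4. How do the two ends of the path compare in energy? The path closes with a reaction energy that comes to -13.2 kcal/mol between the minima at the two ends of the path, in electronic energy at B3LYP-D3(BJ)/def2-SVP in the gas phase. The step ends with a reaction energy that comes to -14.6 kcal/mol between the minima at the two ends of the path, in electronic energy at ωB97M-V/def2-TZVP//B3LYP-D3(BJ)/def2-SVP in the gas phase.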